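`Cl/[CH:8]=[CH:5]/[CH:1]=[CH2:6].c1cncc(C[CH:7]=[O:2])c1`

We start with the ring in which the bonds change: at the saddle point the reacting atoms form a ring of six, namely C6, C1, C5, C8, O2 and C7. The calculation labels this transition state exo. Let us write the whole reaction on the board, with its atom labels: `Cl/[CH:8]=[CH:5]/[CH:1]=[CH2:6].c1cncc(C[CH:7]=[O:2])c1>>Cl[C@@H:8]1[CH:5]=[CH:1][CH2:6][C@@H:7](Cc2cccnc2)[O:2]1`. As drawn, from left to right, this step is a hetero-Diels-Alder reaction of a diene with a heterodienophile.

Now we read the drawing. C6-C7 forms and C8-O2 forms, so two new bonds join the two molecules. C7-O2 drops to a single bond. C6-C1 and C5-C8 each drop to a single bond, and C1-C5 rises to a double bond. The chlorine stays on C8, and the methylene group carrying the pyridine ring stays on C7. The drawn product is a six-membered ring that holds O2.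

So what do we want to ask of the energies? How high is the saddle point above the two separate molecules? How much energy does the whole step release? And how far do those numbers differ from one level to another?

The saddle point and the minima on both sides are optimised at B3LYP-D3(BJ)/def2-SVP. Before any energy, we fix our convention: the level is B3LYP-D3(BJ)/def2-SVP in the gas phase, the energies are given in electronic energy and a barrier is counted from the separated molecules, unless something else is named. For the climb to the saddle point, the calculation gives a 17.1 kcal/mol barrier in electronic energy above the separated molecules at B3LYP-D3(BJ)/def2-SVP in the gas phase. The step as a whole comes to a reaction energy of -34.0 kcal/mol in electronic energy between the separate, relaxed molecules of the two sides at B3LYP-D3(BJ)/def2-SVP in the gas phase.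

Every further level is a single point on those optimised structures, so nothing about the drawn atoms or their bonds changes on the board. We take the levels by name, one basis set after another and then one functional after another. What do we get from M06-2X/6-311+G(d,p)? The climb comes out as a 21.1 kcal/mol barrier in electronic energy above the separated molecules at M06-2X/6-311+G(d,p)//B3LYP-D3(BJ)/def2-SVP in the gas phase. For the whole step we write a reaction energy of -36.0 kcal/mol in electronic energy between the separate, relaxed molecules of the two sides at M06-2X/6-311+G(d,p)//B3LYP-D3(BJ)/def2-SVP in the gas phase. Set against B3LYP-D3(BJ)/def2-SVP, M06-2X/6-311+G(d,p)//B3LYP-D3(BJ)/def2-SVP raises the barrier, counted from the separated molecules, by 4.0 kcal/mol; both barriers are in electronic energy in the gas phase.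

Let us change the basis set and go to M06-2X/def2-TZVP. The saddle point now stands at a 23.0 kcal/mol barrier in electronic energy above the separated molecules at M06-2X/def2-TZVP//B3LYP-D3(BJ)/def2-SVP in the gas phase. The whole step comes to a reaction energy of -33.6 kcal/mol in electronic energy between the separate, relaxed molecules of the two sides at M06-2X/def2-TZVP//B3LYP-D3(BJ)/def2-SVP in the gas phase. Set against B3LYP-D3(BJ)/def2-SVP, M06-2X/def2-TZVP//B3LYP-D3(BJ)/def2-SVP raises the barrier, counted from the separated molecules, by 5.9 kcal/mol; both barriers are in electronic energy in the gas phase.

One functional remains, in ωB97X-D/6-311+G(d,p). Here the board gets a 22.2 kcal/mol barrier in electronic energy above the separated molecules at ωB97X-D/6-311+G(d,p)//B3LYP-D3(BJ)/def2-SVP in the gas phase. Beside it we write a reaction energy of -34.5 kcal/mol in electronic energy between the separate, relaxed molecules of the two sides at ωB97X-D/6-311+G(d,p)//B3LYP-D3(BJ)/def2-SVP in the gas phase. Set against B3LYP-D3(BJ)/def2-SVP, ωB97X-D/6-311+G(d,p)//B3LYP-D3(BJ)/def2-SVP raises the barrier, counted from the separated molecules, by 5.1 kcal/mol; both barriers are in electronic energy in the gas phase.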